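Methyl groups sit beside the reacting atoms of the imine `C/C=N/C` and of dimethyl ether `COC`, which combine in `C/[N:2]=[CH:1]/C.C[O:3][CH3:5]>>C[N:2]([C@@H:1](C)[O:3]C)[CH3:5]`. Sorted by what happens to the bonds, this step stands with steps that start from two molecules, from a public data set, recomputed alike, in which likewise a carbon-nitrogen bond forms, a carbon-oxygen bond forms, a carbon-oxygen bond breaks and a carbon-nitrogen double bond becomes a single bond. Of a structure only the changing bonds, and which of them have an atom in common, decide on membership; 10 non-hydrogen atoms is the largest member's size. In the imine, C1 carries one hydrogen and one methyl group and is joined by a double bond to N2, which carries the other methyl group. In the ether, O3 stands between two methyl groups, and the carbon of one of them is C5. Neither molecule holds a ring or a formal charge. The ether is cleaved in this step: C5-O3 breaks, and C5, still a methyl group, is bound to N2 through the new bond C5-N2. O3, with its other methyl group, is bound to C1 through the new bond O3-C1, and C1-N2 drops to a single bond. At the saddle point of this step the reacting atoms form a ring of four atoms. In the product `C[O:3][C@H:1](C)[N:2](C)[CH3:5]`, N2 bears two methyl groups and C1, O3 bears C1 and a methyl group, and C1 bears N2, O3, a methyl group and a hydrogen. C1 is drawn as a stereocentre with one defined configuration. Electronic energies in the gas phase, barriers from the separated molecules; both levels on geometries from B3LYP-D3(BJ)/def2-SVP. 72.5 kcal/mol at B3LYP-D3(BJ)/def2-SVP, 77.2 kcal/mol at ωB97M-V/def2-TZVP: this step's barrier moves by +4.7 kcal/mol between the two. Of its class 70 steps are computed alike: for them that move has a median of +4.3 kcal/mol, and eight of ten lie between +2.3 kcal/mol and +7.9 kcal/mol: this step lies inside that span. What carries over to a next step computed alike is the barrier at B3LYP-D3(BJ)/def2-SVP plus the class's median, with an allowance of 3.6 kcal/mol, as an estimate of the barrier at ωB97M-V/def2-TZVP: it held in eight of ten or more of these steps. For this step the sum of 72.5 kcal/mol and the median is 76.8 kcal/mol; the barrier at ωB97M-V/def2-TZVP is 77.2 kcal/mol, 0.4 kcal/mol away, within the allowance; without the median the distance is 4.7 kcal/mol. This step is itself among the 70 steps counted.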